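`O=[C:3]=[CH:6]F.COC(OC)[CH:9]=[O:4]`

Notes to self, one step, and what "the barrier" of it can mean.

C6-C9 forms and C3-O4 forms. C6-C3 drops to a single bond, and C9-O4 drops to a single bond. So two new bonds appear, and two double bonds of the reactants stay on as single bonds. Where do these atoms sit? C3 and C6 belong to `O=[C:3]=[CH:6]F`: C3 is the middle carbon of the two adjacent double bonds, and C6 bears the fluorine. C9 and O4 are the aldehyde group of `COC([CH:9]=[O:4])OC`, and C9 is also attached to the carbon with the two methoxy groups. The product `COC(OC)[C@@H:9]1[O:4][C:3](=O)[C@@H:6]1F` has a four-membered ring with one oxygen in it. C3 keeps its outer oxygen as a carbonyl group.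

What do I want to pin down here? How high is the barrier of this step? Counted from where? How does the number respond when the level of theory is swapped on the same geometries? And what does a continuum solvent do to it?

Convention for these notes: energies are given in electronic energy at ωB97M-V/def2-TZVP//B3LYP-D3(BJ)/def2-SVP in the gas phase, unless something else is named, and a barrier is counted from the separated molecules. On that footing the step has an 11.4 kcal/mol barrier in electronic energy above the separated molecules at ωB97M-V/def2-TZVP//B3LYP-D3(BJ)/def2-SVP in the gas phase.

Now the starting point. Two reactants offer two zeros. The same saddle point carries a 17.0 kcal/mol barrier in electronic energy above the complex of the two partners at ωB97M-V/def2-TZVP//B3LYP-D3(BJ)/def2-SVP in the gas phase. The level that produced the geometries has its own count, a 6.9 kcal/mol barrier in electronic energy above the separated molecules at B3LYP-D3(BJ)/def2-SVP in the gas phase. Counted from the complex of the two partners the barrier in electronic energy at B3LYP-D3(BJ)/def2-SVP in the gas phase is 7.9 kcal/mol higher than counted from the separated molecules. Keep basis-set superposition in mind: with a double-zeta basis, partners that sit close use each other's basis functions, so the complex and the saddle point both come out a few kcal/mol too low relative to the separated molecules.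

Next the level of theory, with the structures held fixed and only the energy evaluation swapped. Side by side, the barrier in electronic energy above the separated molecules in the gas phase, always with the saddle point and the minima on both sides as optimised at B3LYP-D3(BJ)/def2-SVP, comes to 6.9 kcal/mol at B3LYP-D3(BJ)/def2-SVP, 5.5 kcal/mol at B3LYP-D3(BJ)/6-31G(d), 9.8 kcal/mol at B3LYP-D3(BJ)/def2-TZVP, 9.8 kcal/mol at M06-2X/6-31G(d) and 11.4 kcal/mol at ωB97M-V/def2-TZVP.

Now each shift against the geometry's own level, one at a time. To begin with, in electronic energy in the gas phase, the change from B3LYP-D3(BJ)/def2-SVP to B3LYP-D3(BJ)/6-31G(d)//B3LYP-D3(BJ)/def2-SVP lowers the barrier, counted from the separated molecules, by 1.4 kcal/mol. Next, in electronic energy in the gas phase, the change from B3LYP-D3(BJ)/def2-SVP to B3LYP-D3(BJ)/def2-TZVP//B3LYP-D3(BJ)/def2-SVP raises the barrier, counted from the separated molecules, by 3.0 kcal/mol. Then, in electronic energy in the gas phase, the change from B3LYP-D3(BJ)/def2-SVP to M06-2X/6-31G(d)//B3LYP-D3(BJ)/def2-SVP raises the barrier, counted from the separated molecules, by 2.9 kcal/mol.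

Last come the continuum solvents, two models for each of two solvents. For acetonitrile, going from the gas phase to a conductor-like polarizable continuum model of acetonitrile at B3LYP-D3(BJ)/def2-SVP, in electronic energy, raises the barrier, counted from the separated molecules, by 1.1 kcal/mol, and going from the gas phase to the SMD (solvation model based on density) continuum model of acetonitrile at B3LYP-D3(BJ)/def2-SVP, in electronic energy, moves the barrier, counted from the separated molecules, by 0.3 kcal/mol, which counts as about the same. For toluene, going from the gas phase to a conductor-like polarizable continuum model of toluene at B3LYP-D3(BJ)/def2-SVP, in electronic energy, moves the barrier, counted from the separated molecules, by 0.6 kcal/mol, which counts as about the same, and going from the gas phase to the SMD (solvation model based on density) continuum model of toluene at B3LYP-D3(BJ)/def2-SVP, in electronic energy, moves the barrier, counted from the separated molecules, by 0.2 kcal/mol, which counts as about the same.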